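`N[C:3](N[CH2:5][CH2:6][OH:7])=[O:4]`

C3 is the carbonyl carbon of a urea: it bears O4, an amino group and a second nitrogen, and that second nitrogen carries the methylene C5, then the methylene C6, then the hydroxyl oxygen O7 with its hydrogen H7. The step as drawn: `N[C:3](N[CH2:5][CH2:6][OH:7])=[O:4]>>[O:7]=[CH2:6].N[C@:3]1([OH:4])N[CH2:5]1`. The steps classed with this one are steps that start from one molecule, taken from two public data sets and computed anew; they share one pattern of bonds with it: a carbon-carbon bond forms, a hydrogen-oxygen bond forms, a carbon-carbon bond breaks, a hydrogen-oxygen bond breaks, a carbon-oxygen single bond becomes a double bond and a carbon-oxygen double bond becomes a single bond. Of a structure only the changing bonds, and which of them have an atom in common, decide on membership; 10 non-hydrogen atoms is the largest member's size. One molecule goes in and two come out, formaldehyde and a ring compound. The hydrogen H7 travels from the hydroxyl oxygen to the carbonyl oxygen: O7-H7 breaks and O4-H7 forms. The chain is cut between its two methylene carbons, where C5-C6 breaks. C6 leaves with O7 as formaldehyde, and C6-O7 rises to a double bond. On the urea side, C3-C5 forms, a new bond from the carbonyl carbon to the methylene carbon on its own nitrogen, and C3-O4 drops to a single bond. At the saddle point the reacting atoms C3, O4, H7, O7, C6 and C5 form a ring of six atoms. The other product has a new three-membered ring made of C3, C5 and the nitrogen between them. C3 there bears a hydroxyl group, O4 with the former H7, and the amino group beside its two ring bonds, and it is drawn as a stereocentre. Electronic energies in the gas phase, barriers from the minimum at the reactant end of the path; both levels on geometries from B3LYP-D3(BJ)/def2-SVP. This step's barrier reads 88.5 kcal/mol at M06-2X/def2-TZVP and 89.4 kcal/mol at ωB97M-V/def2-TZVP, a move by +0.9 kcal/mol. For that change the class's median is +0.4 kcal/mol over 178 steps computed alike; eight of ten lie between -0.5 kcal/mol and +2.2 kcal/mol; this step lies inside that span. A small median move, +0.4 kcal/mol: the allowance is what to mind; take the barrier at M06-2X/def2-TZVP of a next step computed alike and add the median of its class; the barrier at ωB97M-V/def2-TZVP should lie within 1.8 kcal/mol of that: of the steps counted, eight of ten or more bear that out. With nothing added this step's barriers at M06-2X/def2-TZVP and at ωB97M-V/def2-TZVP lie 0.9 kcal/mol apart; once the median is added the distance is 0.5 kcal/mol (the sum: 88.9 kcal/mol): within the allowance. This step is itself among the 178 steps counted.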